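The bonds to be made and broken can be named atom by atom from the drawn reaction: `COC(=O)[C:5]1=[CH:8][C@@H:1]2C[C@@H]([N+](=O)[O-])[C@H:4]1[O:3][C:6]2=O>>COC(=O)[C:5]1=[CH:4][C@H]([N+](=O)[O-])C[CH:1]=[CH:8]1.O=[C:6]=[O:3]`. As drawn, from left to right, this step is a retro-Diels-Alder loss of carbon dioxide from the bicyclic adduct of a 2-pyrone and an alkene. Two bonds break, C1-C6 and C4-O3. No new pair of atoms becomes bonded. C1-C8 rises to a double bond, C5-C4 rises to a double bond and O3-C6 rises to a double bond, whereas C8-C5 drops to a single bond. The left side is one molecule, a bicycle built on a six-membered carbon ring that holds one ring double bond. Across that ring runs a lactone bridge of two atoms. C1 and C4 are the bridgehead carbons, each carrying one hydrogen; C6 is the lactone's carbonyl carbon, bonded to C1, and O3 is its ring oxygen, bonded to C4. The double bond of the reactant is C8-C5, with one hydrogen on C8 and the methyl ester group on C5; C8 is bonded to C1 and C5 to C4. The third bridge runs from C1 through a methylene carbon to a carbon bearing a nitro group and on to C4. The right side holds two molecules. One is carbon dioxide, made of C6, O3 and the carbonyl oxygen that C6 already carried. The other is a cyclohexadiene with the methyl ester group at C5, an inner carbon of its diene, and with C4 and C1 as the diene's two end carbons. By reaction energy is meant the difference between the separate, relaxed molecules of the two sides; only the level of the energy changes: the geometries are those of B3LYP-D3(BJ)/def2-SVP; the energies are electronic, in the gas phase. This step's reaction energy is -5.1 kcal/mol at B3LYP-D3(BJ)/def2-SVP and -3.6 kcal/mol at ωB97M-V/def2-TZVP: a shift of +1.5 kcal/mol. Within the class, over 384 counted steps, shifts run from +0.7 kcal/mol to +2.7 kcal/mol in eight cases of ten, with a median of +1.5 kcal/mol; among those counted, this step lies inside that span. On a further step of the class, the class's rule gives its reaction energy at ωB97M-V/def2-TZVP as the one at B3LYP-D3(BJ)/def2-SVP plus 1.5 kcal/mol, allowing 1.2 kcal/mol, that span's farthest reach from its median; what the margin covers is the shift's spread among the counted steps, not the error of either level. Worked on this step, -5.1 kcal/mol plus 1.5 kcal/mol makes -3.6 kcal/mol: the value at ωB97M-V/def2-TZVP, to the tenth.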